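`CO/[C:4]([CH3:2])=[CH:3]/[C:6](C)=[O:5]>>CO[C:4](=[CH2:2])/[CH:3]=[C:6](/C)[OH:5]`

`C[C:6](=[O:5])/[CH:3]=[C:4](/c1cccc(C#N)c1)[CH3:2]>>C/[C:6]([OH:5])=[CH:3]/[C:4](c1cccc(C#N)c1)=[CH2:2]`

As drawn, from left to right, either reaction is a [1,5] sigmatropic shift of hydrogen from a methyl group, cis to the carbonyl group, to the oxygen of an enone or enal, giving a dienol.

The methoxy member and the 3-cyanophenyl member share one reacting chain. A methyl carbon, C2, bears H2 and is bound to C4; C4 is double-bonded to C3; C3 is bound to the carbonyl carbon C6, which also carries a methyl group and is double-bonded to O5. Each reactant is an enone built on this chain. In both reactions the H2-C2 bond breaks and the H2-O5 bond forms. Along the chain, C2-C4 rises to a double bond, C4-C3 drops to a single bond, C3-C6 rises to a double bond and C6-O5 drops to a single bond. The one group changed is the substituent on C4. In the methoxy member it is a methoxy group, joined to C4 through its oxygen; in the 3-cyanophenyl member it is a benzene ring joined to C4 through a ring carbon, with the cyano group meta to that carbon. C4 is an end of neither H2-C2 nor H2-O5: it stands next to C2, the carbon that gives up H2. Each product is a dienol in which the C4 substituent stays in place and C6 carries a hydroxyl group made up of O5 and the former H2.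

Every barrier below is computed at B3LYP-D3(BJ)/def2-SVP in the gas phase; both kinds of energy rest on the geometries computed at B3LYP-D3(BJ)/def2-SVP, and the harmonic frequencies are computed there too; the zero of both barriers is the reactant at its lowest located minimum; a gap is called only where it is larger than 1.0 kcal/mol; for the free energies every molecule counts as an ideal gas at 1 atm and 298.15 K.

The methoxy member comes to a barrier of 27.3 kcal/mol in electronic energy, the 3-cyanophenyl member to one of 26.1 kcal/mol, a gap of 1.2 kcal/mol with the 3-cyanophenyl member as the lower.

The methoxy member's barrier stands at 25.9 kcal/mol and the 3-cyanophenyl member's at 24.7 kcal/mol in free energy; the 3-cyanophenyl member's is the lower by 1.2 kcal/mol.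

The change from electronic energy to free energy moves the methoxy member's barrier by -1.4 kcal/mol and the 3-cyanophenyl member's by -1.4 kcal/mol: taken as the 3-cyanophenyl member's barrier less the methoxy member's, the gap is -1.2 kcal/mol before the change and after, the same to the tenth.

Among 93 counted pairs that 86 reactions of the class form, a barrier's move has a median size of 1.5 kcal/mol, a gap's move one of 0.3 kcal/mol, and eight of ten gaps move by no more than 0.6 kcal/mol; counted over the 36 pairs whose gap is called in electronic energy: the same order in free energy in 28, the other order in none, too close to call in 8; this pair is one of those counted.

Where a further pair of the class comes in, the gap in electronic energy carries over to free energy as it is, within 0.6 kcal/mol in eight cases of ten; the barriers themselves move at least twice as far: 1.5 kcal/mol in the median against 0.3 kcal/mol; what is counted is what the change of the kind of energy does to a pair's gap, not the error of the harmonic treatment.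

This pair's own move of the gap, 0.0 kcal/mol, lies within the 0.6 kcal/mol that covers eight cases of ten; the 3-cyanophenyl member has the lower barrier in electronic energy and in free energy alike: the order holds.

How often such an estimate holds was counted on some computed cases of the class; for further cases it may hold less often.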